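`c1ccc([C@@H:5]2[CH:3]=[CH:2][CH:8]=[CH:6]2)cc1>>c1ccc([C:5]2=[CH:3][CH:2]=[CH:8][CH2:6]2)cc1`

`FC(F)(F)[C@@H:5]1[CH:3]=[CH:2][CH:8]=[CH:6]1>>FC(F)(F)[C:5]1=[CH:3][CH:2]=[CH:8][CH2:6]1`

The two reactions drawn here belong to one class: read from left to right, each is a [1,5]-sigmatropic hydrogen shift.

One group is the single change between the two structures: the phenyl member has a phenyl group on C5, and the trifluoromethyl member has a trifluoromethyl group there. The phenyl group is joined through one of its ring carbons, and the trifluoromethyl group through its own carbon, which bears three fluorines. Each reactant is a cyclopentadiene, a five-membered carbon ring with two double bonds. The ring runs from C5 through C3, C2, C8 and C6 and closes back on C5, with its double bonds at C3-C2 and C8-C6. C5 has no ring double bond, and it carries H5 beside the group. In both reactions the H5-C5 bond breaks and the H5-C6 bond forms, which moves H5 to the neighbouring ring carbon. In the ring, C5-C3 rises to a double bond, C3-C2 drops to a single bond, C2-C8 rises to a double bond and C8-C6 drops to a single bond. The changed group stands directly on C5, an atom that loses its bond to H5, and C5 keeps the group throughout. Each product is again a cyclopentadiene, now with the group on a doubly bonded ring carbon. Next to it, C6 is a ring methylene carrying the former H5 and its original hydrogen.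

Both levels are asked on one set of geometries, optimised at B3LYP-D3(BJ)/def2-SVP; two barriers that lie 1.0 kcal/mol or less apart count as too close to call; the barriers are told in electronic energy, in the gas phase; for either member a barrier is the height above the reactant at its lowest located minimum.

The phenyl member's barrier stands at 23.0 kcal/mol and the trifluoromethyl member's at 27.1 kcal/mol at B3LYP-D3(BJ)/def2-SVP, a gap of 4.1 kcal/mol with the phenyl member as the lower.

At ωB97M-V/def2-TZVP one finds a barrier of 24.0 kcal/mol for the phenyl member and of 28.0 kcal/mol for the trifluoromethyl member: the two lie 4.0 kcal/mol apart, and the phenyl member has the lower barrier.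

Between B3LYP-D3(BJ)/def2-SVP and ωB97M-V/def2-TZVP the two barriers move by +1.0 kcal/mol (the phenyl member) and +0.9 kcal/mol (the trifluoromethyl member); the trifluoromethyl member's barrier less the phenyl member's makes a gap of +4.1 kcal/mol before the change and of +4.0 kcal/mol after, a move of 0.1 kcal/mol.

Among 146 counted pairs that 105 reactions of the class form, the same change of level moves a barrier by 2.5 kcal/mol in the median and a pair's gap by 0.6 kcal/mol, sizes without sign; eight of ten gaps move by 0.9 kcal/mol or less; among the 58 pairs with a called gap at B3LYP-D3(BJ)/def2-SVP the order is the same at ωB97M-V/def2-TZVP for 43, the other way round for none and too close to call for 15; the count holds this pair too.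

As for a further pair of this class, the gap at B3LYP-D3(BJ)/def2-SVP stands for the gap at ωB97M-V/def2-TZVP, give or take 0.9 kcal/mol in eight cases of ten; a single barrier is another matter: its median move, 2.5 kcal/mol, is at least twice the gap's, 0.6 kcal/mol; these numbers are on the change of level alone, not on how true either level is.

The gap of this pair moves by 0.1 kcal/mol, which lies within the 0.9 kcal/mol of eight in ten; and the order stands: the lower barrier is the phenyl member's at B3LYP-D3(BJ)/def2-SVP and at ωB97M-V/def2-TZVP.

How often such an estimate holds was counted on some computed cases of the class; for further cases it may hold less often.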